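`C[Si](C)(C)C/C=[C:8]1/[CH2:1][C:9](=O)[O:3]1>>C[Si](C)(C)CC=[C:8]=[CH2:1].O=[C:9]=[O:3]`

`O=[C:9]1[CH2:1]/[C:8](=C/OC(F)(F)F)[O:3]1>>O=[C:9]=[O:3].FC(F)(F)OC=[C:8]=[CH2:1]`

Read from left to right, both reactions drawn here are of one class: each is a loss of carbon dioxide from a 4-alkylidene beta-lactone to an allene.

Common to the (trimethylsilyl)methyl member and the trifluoromethoxy member is a four-membered lactone ring bearing an exocyclic carbon-carbon double bond. Around the ring stand the oxygen O3, the carbonyl carbon C9, the methylene carbon C1 and the alkylidene carbon C8, which is bonded to O3. Two bonds break in both reactions, C1-C9 and O3-C8, and the ring opens into two fragments. C1-C8 rises to a double bond, and C9-O3 rises to a double bond. C8 keeps its exocyclic double bond and becomes the central carbon of the allene, with C1 as its methylene end. C9, O3 and the carbonyl oxygen make up the carbon dioxide. The one changed group stands on the exocyclic alkene carbon, the unlabelled atom next to C8; that carbon gains and loses no bond. In the (trimethylsilyl)methyl member this group is a methylene carrying a trimethylsilyl group; in the trifluoromethoxy member it is an oxygen carrying a trifluoromethyl group. Each group ends up on the substituted end of the allene.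

The geometries come from the gas phase for both media; electronic energy and the level B3LYP-D3(BJ)/def2-SVP apply to every barrier here; the zero of both barriers is the reactant at its lowest located minimum; gaps of 1.0 kcal/mol or less are left uncalled.

In the gas phase the calculation gives 43.4 kcal/mol for the (trimethylsilyl)methyl member and 54.5 kcal/mol for the trifluoromethoxy member; the gap is 11.1 kcal/mol, and the lower barrier is the (trimethylsilyl)methyl member's.

In a conductor-like polarizable continuum model of acetonitrile the barrier is 40.2 kcal/mol for the (trimethylsilyl)methyl member and 54.5 kcal/mol for the trifluoromethoxy member: the two lie 14.3 kcal/mol apart, and the (trimethylsilyl)methyl member has the lower barrier.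

The barriers move by -3.2 kcal/mol for the (trimethylsilyl)methyl member and by 0.0 kcal/mol for the trifluoromethoxy member between the gas phase and the conductor-like model of acetonitrile; the trifluoromethoxy member's barrier less the (trimethylsilyl)methyl member's makes a gap of +11.1 kcal/mol before the change and of +14.3 kcal/mol after, a move of 3.2 kcal/mol.

Across 48 counted pairs of 48 reactions in this class, 2.4 kcal/mol is the median size of a barrier's move and 1.3 kcal/mol that of a gap's; eight of ten gaps move by 2.5 kcal/mol or less; the order that is called in the gas phase, in 35 pairs, stands in the conductor-like model of acetonitrile in 31, is turned round in 1 and is too close to call in 3; the count takes in this pair too.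

Turning to a further pair of the class, the gap in the conductor-like model of acetonitrile is usually found within 2.5 kcal/mol of the gap in the gas phase; a single barrier moves further, though by less than twice as much: 2.4 kcal/mol in the median against 1.3 kcal/mol; how true the continuum model is lies outside these numbers.

For this pair the gap's move is 3.2 kcal/mol: beyond the 2.5 kcal/mol that covers eight cases of ten; the (trimethylsilyl)methyl member has the lower barrier in the gas phase and in the conductor-like model of acetonitrile alike: the order holds.

How often such an estimate holds was counted on some computed cases of the class; for further cases it may hold less often.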